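`O=[C:6]1[CH2:2][C@:8](c2ccncc2)(C(F)(F)F)[O:5]1`

The bonds in question are C2-C8, O5-C6, C2-C6 and C8-O5, all four of them ring bonds on the left of the reaction `O=[C:6]1[CH2:2][C@:8](c2ccncc2)(C(F)(F)F)[O:5]1>>O=[C:6]=[CH2:2].FC(F)(F)[C:8](c1ccncc1)=[O:5]`. The reactant `O=[C:6]1[CH2:2][C@:8](c2ccncc2)(C(F)(F)F)[O:5]1` is a four-membered lactone, a neutral molecule with no formal charges. Going round the ring, C6 is the carbonyl carbon and carries the exocyclic oxygen, C2 is a methylene carbon, C8 is a carbon with no hydrogen, and O5 is the ring oxygen that closes back onto C6. Besides C2 and O5, C8 carries a pyridine ring, joined through the carbon opposite the ring nitrogen, and a trifluoromethyl group. These four different groups make it the stereocentre of the molecule. C2-C8 and O5-C6 lie opposite each other in the ring and share no atom. C2-C8 breaks and O5-C6 breaks, so the ring opens at two places and gives two fragments: one holds C2 and C6, the other holds C8 and O5. No bond forms between atoms that were apart in the reactant. C2-C6 rises to a double bond. C6 then carries double bonds to C2 and to its oxygen, in the ketene `[CH2:2]=[C:6]=O`. C8-O5 rises to a double bond. O5 becomes the carbonyl oxygen of the ketone `[O:5]=[C:8](c1ccncc1)C(F)(F)F`, whose carbonyl carbon C8 bears the pyridine ring and the trifluoromethyl group and is a stereocentre no longer. Both hydrogens stay on C2, and no hydrogen moves. The pyridine ring and the trifluoromethyl group hold no labelled atom and pass into the ketone as drawn. The step runs through one saddle point, and the next question is the height of the barrier.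

Each number in a solvent rests on single points at the gas-phase geometries, in electronic energy at B3LYP-D3(BJ)/def2-SVP, and is set against the gas phase; the barrier is counted from the minimum at the reactant end of the path; up to 0.5 kcal/mol counts as about the same. For the cleavage of the lactone into the ketene and the ketone, the calculation finds a barrier of 53.5 kcal/mol in the gas phase. In acetonitrile the conductor-like model raises the barrier by 1.8 kcal/mol and SMD raises it by 2.5 kcal/mol. In toluene the conductor-like model raises the barrier by 1.0 kcal/mol and SMD raises it by 1.3 kcal/mol. In the conductor-like model the barrier comes out 0.8 kcal/mol higher in acetonitrile than in toluene. Charges are IAO charges. The labelled atoms are the methylene carbon C2, the ring carbonyl carbon C6, the ring oxygen O5 and the substituted carbon C8; at them C2-C8 and O5-C6 break, C2-C6 rises to a double bond and C8-O5 rises to a double bond. At the transition state the labelled atoms bear 0.30 e more charge, signs aside, than at the reactant end of the path. Of every 100 steps computed alike whose labelled atoms bear over 0.10 e more charge, signs aside, at the transition state, acetonitrile in the conductor-like model lowers the barrier in 73, leaves it about the same in 20 and raises it in 7: this step is one of the 7 with the higher barrier; in SMD acetonitrile raises this step's barrier.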